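Question: how does `C=COC/C=C/c1ccccc1Cl` pass into `C=C[C@@H](CC=O)c1ccccc1Cl`, what do the two reacting bonds look like at the boat-shaped saddle point, and how high is the barrier?

Seeing the structures, the forecaster thought of a sigmatropic shift of an allyl vinyl ether running in a single event. The labelled reaction is `Clc1ccccc1/[CH:9]=[CH:8]/[CH2:6][O:4][CH:5]=[CH2:1]>>Clc1ccccc1[C@H:9]([CH2:1][CH:5]=[O:4])[CH:8]=[CH2:6]`. As drawn, O4 lets go of the allylic carbon C6 and the terminal vinyl carbon C1 closes onto C9, the carbon that bears the chlorophenyl ring. In the drawn structures C5-O4 rises to a double bond and gives the aldehyde. C6-C8 rises to a double bond and gives the terminal vinyl group. C1-C5 drops to a single bond, and C8-C9 drops to a single bond. The reacting atoms form a ring of six atoms at the transition state, and its shape is a boat.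

The forecaster reasoned that the aryl group on C9 would stabilise whatever partial charge or radical character gathers there while the carbon-oxygen bond gives way. It expected from this a transition state in which the carbon-oxygen bond is stretched and the new carbon-carbon bond is still long. Bond breaking was expected to run somewhat further than bond making, yet the forecaster judged that neither would be near its end point. The forecaster concluded that the transition state would be central.

For the barrier the forecaster argued from three costs. The conjugation between the aryl ring and the neighbouring double bond would be given up on the way to the product, and the forecaster thought that this should raise the barrier above that of the parent ether. The boat arrangement should suffer from eclipsing of the two fragments and from poorer orbital overlap than a chair. The forecaster assumed that the reactant rests in an extended conformer and would have to pay for folding into the boat.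

Now to the optimised structure, beginning with the new carbon-carbon bond. The saddle point shows a C1-C9 distance of 2.47 Å at the transition state, on its way to a C1-C9 distance of 1.56 Å at the product end of the path. The blind forecast of 2.35 Å for C1-C9 at the transition state is 0.12 Å shorter than the calculated value and counts as a hit. The bond that breaks starts with an O4-C6 distance of 1.42 Å at the reactant end of the path and stands at the saddle point with an O4-C6 distance of 2.05 Å at the transition state. For this bond, the forecast of 1.95 Å for O4-C6 is 0.10 Å shorter than the calculated value and counts as a hit. The stationary point carries a single imaginary frequency of 362i cm-1. Within that mode, of the stretching of the two forming and breaking bonds in the imaginary mode, O4-C6 makes up 63%.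

How far have the bonds come? One convention is needed here: the bond orders are of Wiberg's kind, in the IAO basis and the charges are IAO charges, at B3LYP-D3(BJ)/def2-SVP. The two reacting bonds show a C1-C9 bond order of 0.26 at the transition state and an O4-C6 bond order of 0.33. Expressed as progress, C1-C9 has made 27% of its change in bond order, while O4-C6 has made 65% of its change in bond order. The four bonds around the ring that only change their order show a C5-O4 bond order of 1.45, a C6-C8 bond order of 1.47 and a C1-C5 bond order of 1.50, and the fourth has a C8-C9 bond order of 1.44. Over the reacting pair, the two forming and breaking bonds have made 46% of their change in bond order on average. On the place of the saddle point along the path, the blind forecast that the transition state would be central holds: the saddle point is central.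

The charges can be followed on the two atoms of the breaking bond. O4 goes from a charge of -0.33 e on O4 at the reactant end of the path to a charge of -0.43 e on O4 at the transition state. C6 goes from a charge of -0.04 e on C6 at the reactant end of the path to a charge of -0.14 e on C6 at the transition state.

What remains is the energy, and its convention comes with it: barriers are counted from the reactant at its lowest located minimum; unless something else is named they are given in free energy (low modes after Grimme, 1 M), in the gas phase, at PBE0-D3(BJ)/def2-TZVP//B3LYP-D3(BJ)/def2-SVP. The overall change from ether to aldehyde is a reaction energy in free energy (low modes after Grimme, 1 M) between the separate, relaxed molecules of the two sides at PBE0-D3(BJ)/def2-TZVP//B3LYP-D3(BJ)/def2-SVP in the gas phase that comes to -13.4 kcal/mol. A continuum around the molecule was tried as well: going from the gas phase to a conductor-like polarizable continuum model of acetonitrile at B3LYP-D3(BJ)/def2-SVP, in electronic energy, lowers the barrier, counted from the reactant at its lowest located minimum, by 1.3 kcal/mol. The height of the saddle point depends on the functional chosen: with the saddle point and the minima on both sides kept as optimised at B3LYP-D3(BJ)/def2-SVP, the barrier in free energy (low modes after Grimme, 1 M) above the reactant at its lowest located minimum in the gas phase comes to 29.1 kcal/mol at B3LYP-D3(BJ)/def2-SVP, 36.6 kcal/mol at M06-2X/6-311+G(d,p), 33.3 kcal/mol at PBE0-D3(BJ)/def2-SVP, 36.0 kcal/mol at ωB97X-D/def2-TZVP and 31.8 kcal/mol at PBE0-D3(BJ)/def2-TZVP. The blind forecast of 34.5 kcal/mol for the barrier in free energy (low modes after Grimme, 1 M) above the reactant at its lowest located minimum at PBE0-D3(BJ)/def2-TZVP//B3LYP-D3(BJ)/def2-SVP in the gas phase lies 2.7 kcal/mol over the calculated value.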